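What does this step do to its molecule, atom by atom, and what does it come to?

Begin with the groups on and next to the reacting atoms in `C/[C:7](=[N:5]\c1ccc(Cl)cc1)[O:9][c:3]1ccccc1>>C[C:7]([N:5](c1ccc(Cl)cc1)[c:3]1ccccc1)=[O:9]`. The step drawn here, read from left to right, is a Chapman rearrangement.

Take the left side. It is one neutral molecule, and its C7 bears a methyl group. O9 links C7 to C3, a ring carbon of an unsubstituted phenyl ring. N5 is joined to C7 by a double bond and bears a para-chlorophenyl ring, with the chlorine opposite N5 on that ring.

The right side is again one neutral molecule with the same atoms, an isomer of the left side: a tertiary amide. Its N5 carries two aryl rings, the phenyl ring through C3 and the para-chlorophenyl ring, and C7 is a carbonyl carbon with O9 as its oxygen.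

Now compare the bonds. On the product side C3-N5 is new, and C3-O9 is gone. The ring carbon C3 has exchanged an oxygen partner for a nitrogen partner. Between C7 and its two heteroatoms the drawing exchanges the double bond: O9-C7 rises to a double bond, and C7-N5 drops to a single bond. Counted by bonded neighbours, N5 goes from two to three, and O9 goes from two to one.

Throughout this class one molecule becomes another; a single level serves throughout, B3LYP-D3(BJ)/def2-SVP in the gas phase, for geometries and harmonic frequencies too; for both reaction energies the reactant side's energy is taken off the product side's: a difference between the reactant and the product, each at its lowest located minimum; free energies are for ideal gases at 298.15 K, each species at 1 atm. This step has an electronic reaction energy of -16.1 kcal/mol; in free energy it stands at -15.0 kcal/mol: a correction of +1.1 kcal/mol. By itself the entropy term is +0.6 kcal/mol: no molecule is gained or lost, so little free motion is traded for vibration or back; zero-point energy and thermal enthalpy make up the other +0.5 kcal/mol of the correction. Taking every class together, over 14,077 computed steps in which one molecule becomes another, none larger than 26 non-hydrogen atoms, the middle one of the corrections is 0.0 kcal/mol; four in five stay between -1.7 kcal/mol and +2.8 kcal/mol; for a step whose class is not counted, that gives: the electronic reaction energy as it stands, margin 2.8 kcal/mol. In this class by itself 151 steps are counted: a median correction of +1.0 kcal/mol, with four in five from +0.4 kcal/mol to +1.9 kcal/mol; the step told here stands inside that range. The reaction energy in free energy of a further step of this class is estimated by its electronic reaction energy plus 1.0 kcal/mol, the margin being 0.9 kcal/mol, as far as that range reaches from the median; both margins are on the correction between the two kinds of energy, neither on the level's own error. Worked on this step, the rule by the count of molecules keeps -16.1 kcal/mol; computed: -15.0 kcal/mol; 1.1 kcal/mol apart, inside the count's margin of 2.8 kcal/mol. The class's rule on this step: -16.1 kcal/mol plus 1.0 kcal/mol gives -15.1 kcal/mol, 0.1 kcal/mol from the computed -15.0 kcal/mol, inside the class's margin of 0.9 kcal/mol; of the two the class's rule lands nearer.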